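Start with what the drawings settle. The ketene `[CH2:1]=[C:6]=O` is the same in both reactions; it brings its methylene end C1 and the carbon C6, which carries the oxygen. The alkyne differs: `[CH:3]#[C:8][Si](C)(C)C` has a trimethylsilyl group on C8, `[CH:3]#[C:8]C#N` has a cyano group on C8, and in each the other alkyne carbon, C3, carries hydrogen. Two bonds form, C1-C3 and C6-C8, and a ring closes. The changed group stands directly on an atom that gains a bond. Nothing else differs between the two reactions.

What can be said before any calculation? The forecaster reasoned that the alkyne must donate from its pi system into the ketene at C6. A cyano group on C8 should make the alkyne a poorer donor, and it should also put positive character next to a group that pulls electrons. The trimethylsilyl group was expected to raise the alkyne's pi orbitals and to help positive charge developing at C3. The forecaster concluded that the trimethylsilyl member would have the lower barrier. It also guessed how wide the gap between the two barriers would be.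

Energies are given in electronic energy at ωB97M-V/def2-TZVP//B3LYP-D3(BJ)/def2-SVP in the gas phase, unless something else is named, and a barrier is counted from the separated molecules. As to the direction, the blind forecast that the trimethylsilyl member would have the lower barrier holds: the barrier in electronic energy above the separated molecules at ωB97M-V/def2-TZVP//B3LYP-D3(BJ)/def2-SVP in the gas phase for the cyano member, 34.8 kcal/mol, is higher than that for the trimethylsilyl member, 29.9 kcal/mol. The blind forecast of 3.0 kcal/mol for the gap by which the trimethylsilyl member would lie below the other, both barriers taken in electronic energy above the separated molecules at ωB97M-V/def2-TZVP//B3LYP-D3(BJ)/def2-SVP in the gas phase, came out 1.9 kcal/mol too small, which counts as a hit. How far apart do the members stand? The barrier in electronic energy above the separated molecules at ωB97M-V/def2-TZVP//B3LYP-D3(BJ)/def2-SVP in the gas phase of the trimethylsilyl member lies 4.9 kcal/mol below that of the cyano member. What do the barriers look like with the method used for the geometries? The barrier in electronic energy above the separated molecules at B3LYP-D3(BJ)/def2-SVP in the gas phase for the cyano member, 30.6 kcal/mol, is higher than that for the trimethylsilyl member, 23.5 kcal/mol.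

A gap between two barriers leaves open what differs at the two transition states, and each bond has to be inspected in turn. The varied group sits on C8. The bond to ask about now is C6-C8, the new bond at that carbon. How long is it in each member? C6-C8 at the transition state of the cyano member, 2.10 Å, is longer than that bond at the transition state of the trimethylsilyl member, 1.70 Å. A distance is one measure, and a second is wanted. By bond order is meant the Wiberg bond order in the IAO basis, at B3LYP-D3(BJ)/def2-SVP. On that measure, the share of its change in bond order that C6-C8 has made at the transition state of the cyano member, 31%, is smaller than that at the transition state of the trimethylsilyl member, 63%.

What then of C1-C3, the new bond at the carbon that carries hydrogen? C1-C3 at the transition state of the cyano member, 2.15 Å, is shorter than that bond at the transition state of the trimethylsilyl member, 2.41 Å. In bond order, C1-C3 stands at 37% of its change in bond order at the transition state of the cyano member, and C1-C3 stands at 32% of its change in bond order at the transition state of the trimethylsilyl member.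

Each member must also be read on its own, with its two new bonds set against each other. C1-C3 at the transition state of the cyano member, 2.15 Å, is longer than C6-C8, 2.10 Å. The trimethylsilyl member has its own pair: C6-C8 at the transition state of the trimethylsilyl member, 1.70 Å, is shorter than C1-C3, 2.41 Å, and at the transition state of the trimethylsilyl member, C6-C8 is further along than C1-C3. Where does each transition state stand on the way from reactants to product? The transition state of the cyano member is early, and the transition state of the trimethylsilyl member is central.

What remains is the end point of each step. The reaction energy in electronic energy between the separate, relaxed molecules of the two sides at ωB97M-V/def2-TZVP//B3LYP-D3(BJ)/def2-SVP in the gas phase for the cyano member, -38.9 kcal/mol, is lower than that for the trimethylsilyl member, -31.4 kcal/mol.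

Now to the pair as a whole: does the C6-C8 distance at the transition state go along with the barrier?

In this pair the lower barrier in electronic energy above the separated molecules at ωB97M-V/def2-TZVP//B3LYP-D3(BJ)/def2-SVP in the gas phase goes with the shorter C6-C8 distance at the transition state.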